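`CC1(C)C[CH-:2][C:5](=[CH2:3])[N+:7]1(C)C`

On ring atom C5 of the reactant sit a methylene end, C3, joined by a double bond, and the positively charged nitrogen N7, which bears two methyl groups; C5 is also bonded to C2, a ring carbon with the formal negative charge: `CC1(C)C[CH-:2][C:5](=[CH2:3])[N+:7]1(C)C>>CC(C)(C[CH:2]=[C:5]=[CH2:3])[N:7](C)C`. This step is classed by the bonds that change in it: a carbon-nitrogen bond breaks and a carbon-carbon single bond becomes a double bond; the other members are steps that start from one molecule, taken from a public data set and computed anew, that share this pattern. Of a structure only the changing bonds, and which of them have an atom in common, decide on membership; 10 non-hydrogen atoms is the largest member's size. The reactant is a neutral molecule overall, its two formal charges lying on atoms that share the neighbour C5. Its ring has five members: N7, C5, C2, a methylene carbon and a quaternary carbon that is bonded to N7 and carries two methyl groups of its own. The methylene carbon stands between C2 and the quaternary carbon. C5 carries no hydrogen, C2 one and C3 two. N7 has four bonds to carbon. One bond breaks and none forms: the break is at N7-C5, the ring bond between the nitrogen and the carbon that bears the methylene end. The ring opens there. C2-C5 rises to a double bond. New in the open-chain product is an allene unit, in which C5 is double-bonded to both C2 and C3; C2 now bears no charge, and N7, with three bonds to carbon, is a neutral amine nitrogen. In this class one molecule passes through the saddle point; level, geometries and harmonic frequencies: B3LYP-D3(BJ)/def2-SVP, gas phase; both barriers count from the minimum at the reactant end of the path. A barrier with zero-point energy is the electronic barrier plus the change in the energy that vibrations retain at absolute zero. The electronic barrier of this step, 1.8 kcal/mol, becomes 0.9 kcal/mol with zero-point energy: the correction amounts to -0.9 kcal/mol. 74 steps counted for the class: a median correction of -1.1 kcal/mol, four in five between -1.4 kcal/mol and -0.7 kcal/mol; this step's correction lies inside that range. An estimate for a further step of the class: its electronic barrier with 1.1 kcal/mol taken off, give or take 0.4 kcal/mol; at least four counted steps in five bear that out. Here: 0.7 kcal/mol with the median correction, 0.9 kcal/mol by the calculation: 0.2 kcal/mol apart, inside the margin.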